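Start with the groups on the reacting atoms, in the reaction as drawn: `CO[C:5](=[CH2:3])[N-:7][N+:1]#[C:2]c1ccccc1>>CO[C:5]1=[N:7][N:1]=[C:2](c2ccccc2)[CH2:3]1`. The step drawn here, read from left to right, is a 1,5-electrocyclisation of an N-vinyl nitrile imine.

What do you see along the chain? C2 carries a phenyl ring and is joined by a triple bond to N1. N1 bears a formal positive charge and is bonded to N7, which bears a formal negative charge. N7 is bonded to C5, and C5 carries a methoxy group. C5 is also joined by a double bond to C3, a methylene end with two hydrogens and no other substituent. Read from one end, then, you have five atoms in a row: C2, N1, N7, C5, C3. The phenyl ring sits on the carbon at one end, and the methoxy group sits on the carbon next to the methylene at the other end.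

Which atoms are joined in the product that are apart in the reactant? C2 and C3, the two ends of the chain. How many bonds form? One: C2-C3 is the new bond. What becomes of the others? C2-N1 drops from a triple to a double bond. C5-C3 drops to a single bond. N7-C5 rises to a double bond. Does any atom leave or move to a new partner? No hydrogen shifts, and reactant and product hold the same atoms.

The product, `CO[C:5]1=[N:7][N:1]=[C:2](c2ccccc2)[CH2:3]1`, is new in one thing above all: a five-membered ring with two neighbouring nitrogens, now free of formal charges, and with C3 as a methylene between C2 and C5.

Both barriers count from the reactant at its lowest located minimum, at B3LYP-D3(BJ)/def2-SVP in the gas phase, with geometries and harmonic frequencies of that level; in this class one molecule passes through the saddle point. The energy that vibrations keep at absolute zero, the zero-point energy, differs between starting point and saddle point: that difference is added. A correction of -0.3 kcal/mol leads from 13.4 kcal/mol in electronic energy to 13.1 kcal/mol with zero-point energy. 99 reactions counted for the class: a median correction of -0.7 kcal/mol, four in five between -0.8 kcal/mol and -0.5 kcal/mol. What to try on a further reaction of the class: take off 0.7 kcal/mol, allow a margin of 0.2 kcal/mol; at least four cases in five stayed inside that. 13.4 kcal/mol less 0.7 kcal/mol leaves 12.7 kcal/mol; computed: 13.1 kcal/mol; the gap, 0.4 kcal/mol, lies outside the margin.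

How often such an estimate holds was counted on some computed cases of the class; for further cases it may hold less often.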